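`N[c:3]1[c:2](O)[cH:9][nH][c:4]1O`

The bonds that have to change are C4-C9, C4-C3, C2-C3 and C2-C9, and the reaction as drawn is `N[c:3]1[c:2](O)[cH:9][nH][c:4]1O>>N[C:3]1=[C:2](O)[CH:9]2N[C:4]12O`. A class means here the same pattern of bonds that form, break or change their order, between the same elements; its members are steps of two public data sets, computed anew. The reactant is a substituted pyrrole, a five-membered ring of four carbons and one nitrogen, and that nitrogen carries a hydrogen. Going round the ring from the nitrogen, the carbons are C4, C3, C2 and C9. C4 bears a hydroxyl group, C3 an amino group, C2 a second hydroxyl group and C9 a hydrogen. As the ring is drawn with alternating bonds, C4-C3 and C2-C9 are its two double bonds and C2-C3 is the single bond between them. C4 and C9 are both bonded to the nitrogen, so the step joins the two carbons on either side of it. The step is an isomerisation: no atom leaves and no hydrogen moves. C4-C9 forms, and it is the one new bond. C4-C3 drops to a single bond, C2-C9 drops to a single bond, and C2-C3 rises to a double bond. The product is bicyclic, a four-membered carbon ring sharing an edge with a three-membered ring that holds the nitrogen. The shared edge is the new C4-C9 bond. C4 now bears four single bonds, to the hydroxyl oxygen, the nitrogen, C3 and C9, and C9 bears its hydrogen, the nitrogen, C2 and C4. The amino group on C3 and the hydroxyl group on C2 stand at the two ends of the new double bond. Gas phase, electronic energies, barriers from the minimum at the reactant end of the path; the geometries come from B3LYP-D3(BJ)/def2-SVP. This step's barrier reads 84.1 kcal/mol at M06-2X/def2-TZVP and 82.8 kcal/mol at ωB97M-V/def2-TZVP, a move by -1.3 kcal/mol. Eight of ten of the 60 steps of its class computed alike show a move between -1.9 kcal/mol and -0.7 kcal/mol, with a median of -1.2 kcal/mol: this step lies inside that span. For a next step of this class computed alike: add the class's median to the barrier at M06-2X/def2-TZVP and allow for 0.7 kcal/mol: in eight of ten or more of these steps the sum lay that near the barrier at ωB97M-V/def2-TZVP. On this step itself 84.1 kcal/mol with the median added gives 82.9 kcal/mol, 0.1 kcal/mol from the 82.8 kcal/mol at ωB97M-V/def2-TZVP: within that allowance; with nothing added the two barriers lie 1.3 kcal/mol apart; this step is one of the 60 steps counted.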